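`COC[CH2:8][OH:4].C[C:2](C(F)(F)F)=[O:9]>>COC[CH:8]=[O:4].C[C@H:2](C(F)(F)F)[OH:9]`

`C1CC1[CH2:8][OH:4].C[C:2](C(F)(F)F)=[O:9]>>C1CC1[CH:8]=[O:4].C[C@H:2](C(F)(F)F)[OH:9]`

As drawn, from left to right, either reaction is an uncatalysed transfer of two hydrogens from an alcohol to a carbonyl group.

Same in both reactions: the partner taking up the hydrogens is a ketone, with carbonyl carbon C2 bearing a methyl group and a trifluoromethyl group, and O9 as its carbonyl oxygen. The partner giving them up is a primary alcohol in both, with C8 carrying the hydroxyl oxygen O4, the hydroxyl hydrogen H4 on O4, and H8 as one of the two hydrogens on C8. The bond changes are shared too. H8 passes from carbon to carbon: H8-C8 breaks and H8-C2 forms. H4 passes from oxygen to oxygen: O4-H4 breaks and H4-O9 forms. C8-O4 rises to a double bond and C2-O9 drops to a single bond. The one difference between the reactions is the group on C8, so it sits directly on an atom that loses a bond. In the methoxymethyl member that group is a methylene carrying a methoxy oxygen; in the cyclopropyl member it is a three-membered carbon ring, joined to C8 through one ring carbon. Products: the methoxymethyl member gives methoxyacetaldehyde, the cyclopropyl member gives cyclopropanecarbaldehyde, each with C8 as the aldehyde carbon. Both give the same secondary alcohol, with the former H8 on C2 and the former H4 on O9.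

The numbers compared are barriers at B3LYP-D3(BJ)/def2-SVP in the gas phase; each structure is optimised at B3LYP-D3(BJ)/def2-SVP, and the harmonic frequencies are computed on it at the same level; two barriers that lie 1.0 kcal/mol or less apart count as too close to call; the zero of both barriers is the separated molecules; the zero-point-corrected energy is the electronic energy plus the zero-point energy of the harmonic vibrations.

In electronic energy the barrier is 20.2 kcal/mol for the methoxymethyl member and 15.7 kcal/mol for the cyclopropyl member; between the two lies a gap of 4.5 kcal/mol, the cyclopropyl member being the lower.

The methoxymethyl member comes to a barrier of 17.1 kcal/mol in the zero-point-corrected energy, the cyclopropyl member to one of 12.8 kcal/mol; the gap is 4.3 kcal/mol, and the lower barrier is the cyclopropyl member's.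

Going from electronic energy to the zero-point-corrected energy, the barrier of the methoxymethyl member moves by -3.1 kcal/mol, that of the cyclopropyl member by -2.9 kcal/mol; taken as the cyclopropyl member's barrier less the methoxymethyl member's, the gap is -4.5 kcal/mol in electronic energy and -4.3 kcal/mol in the zero-point-corrected energy, a move of 0.2 kcal/mol.

For the 250 pairs counted in this class, which 226 reactions make up, 2.5 kcal/mol is the median size of a barrier's move and 0.2 kcal/mol that of a gap's; eight of ten gaps move by 0.3 kcal/mol or less; among the 136 pairs with a called gap in electronic energy the order is the same in the zero-point-corrected energy for 118, the other way round for none and too close to call for 18; this pair is one of those counted.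

If a further pair of this class is in question, carry the gap over from electronic energy to the zero-point-corrected energy unchanged and allow 0.3 kcal/mol, which covers eight cases of ten; a single barrier is another matter: its median move, 2.5 kcal/mol, is at least twice the gap's, 0.2 kcal/mol; these numbers are on the change of the kind of energy alone, not on how true the harmonic treatment is.

Here the gap moves by 0.2 kcal/mol, which is within the allowance of 0.3 kcal/mol; the cyclopropyl member has the lower barrier in electronic energy and in the zero-point-corrected energy alike: the order holds.

How often such an estimate holds was counted on some computed cases of the class; for further cases it may hold less often.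

B3LYP-D3(BJ)/def2-SVP puts the electronic barriers too low: on the same geometries ωB97M-V/def2-TZVP gives 30.1 kcal/mol for the methoxymethyl member and 25.5 kcal/mol for the cyclopropyl member.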